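Which groups sit on the reacting atoms? The reaction as drawn gives them: `[CH3:5][OH:7].CC(C)CC/[CH:3]=[N:4]/C>>[CH2:5]=[O:7].CC(C)CC[CH2:3][NH:4]C`.

As drawn, from left to right, this step is an uncatalysed transfer of two hydrogens from an alcohol to an imine.

What is the alcohol? It is methanol, with C5 as its only carbon. C5 bears three hydrogens, H5 among them, and O7, which bears H7.

What is the imine? N4 carries a methyl group and is joined to C3 by a double bond. C3 holds one hydrogen and a chain of two methylene groups that ends in an isopropyl group.

What stands on the product side? Methanol has become formaldehyde, `[CH2:5]=[O:7]`, and the imine has become an amine, `C[NH:4][CH2:3]CCC(C)C`. N4 of the amine holds the methyl group, H7 and C3.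

Which bonds are new and which are gone? H5-C5 breaks and H5-C3 forms: H5 passes from C5 to C3. O7-H7 breaks and H7-N4 forms: H7 passes from O7 to N4. C5-O7 rises to a double bond, and C3-N4 drops to a single bond.

What do the two carbons hold in the products? C3 is a methylene carbon between the chain and N4. C5 holds its two remaining hydrogens and O7.

The comparison is of electronic energies in the gas phase; reaction energies are differences between the separate, relaxed molecules of the two sides; the geometries come from B3LYP-D3(BJ)/def2-SVP and stay the same at both levels.

For this step the calculation gives a reaction energy of -0.7 kcal/mol at B3LYP-D3(BJ)/def2-SVP and of 2.5 kcal/mol at B3LYP-D3(BJ)/def2-TZVP: the reaction energy shifts by +3.2 kcal/mol; the reaction energy's sign turns between the two levels.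

In this class, with 168 steps counted, the median shift is +2.1 kcal/mol and eight of ten fall between +1.2 kcal/mol and +3.2 kcal/mol; this step is among those counted and lies at the upper end of that span.

As to a further step of the class, add 2.1 kcal/mol to the value at B3LYP-D3(BJ)/def2-SVP, and the result estimates that step's reaction energy at B3LYP-D3(BJ)/def2-TZVP; 1.1 kcal/mol is the margin, that span's farthest reach from its median; the margin is on the shift between the two levels alone, not on how accurate either level is.

On this step: -0.7 kcal/mol plus 2.1 kcal/mol gives 1.4 kcal/mol, where B3LYP-D3(BJ)/def2-TZVP gives 2.5 kcal/mol; the difference, 1.1 kcal/mol, is inside the margin.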